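`O=[CH:9][NH:5][CH:3]=O`

Four atoms make up the ring at the saddle point of this step, C3, N5, C9 and H3, and the reaction as drawn is `O=[CH:9][NH:5][CH:3]=O>>O=[CH2:9].O=[C:3]=[NH:5]`.

In this step a carbon-hydrogen bond forms, a carbon-hydrogen bond breaks, a carbon-nitrogen bond breaks and a carbon-nitrogen single bond becomes a double bond; the steps of its class, steps that start from one molecule, taken from two public data sets and computed anew, all share this pattern of bonds between the same elements. In the steps of one class the same bonds change and the same ones share an atom; the members have at most 10 non-hydrogen atoms.

What is the starting molecule? One nitrogen, N5, carries a hydrogen and two formyl groups. C3 is the carbon of one formyl group and bears its oxygen and H3. C9 is the carbon of the other and bears its oxygen and a hydrogen of its own. The heavy atoms form an open chain, with C3, N5 and C9 in the middle and an oxygen at each end.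

Which bonds change, and between which atoms? H3 passes from C3 to C9: C3-H3 breaks and C9-H3 forms. N5-C9 breaks, and the one molecule becomes two. C3-N5 rises to a double bond.

What comes out? Formaldehyde, `[CH2:9]=O`, holds C9, which now bears two hydrogens, the former H3 among them. Isocyanic acid, `[NH:5]=[C:3]=O`, holds C3, which now bears no hydrogen and has a double bond to N5 and a double bond to oxygen. N5 now has C3 and its hydrogen as its partners.

The two barriers told here count from the minimum at the reactant end of the path; in this class one molecule passes through the saddle point; all at B3LYP-D3(BJ)/def2-SVP in the gas phase, the geometries and harmonic frequencies too. Vibrations keep half a quantum each even at absolute zero: the zero-point energy; its change on the way to the saddle point goes into the barrier. -4.5 kcal/mol: that is the correction of this step, whose barrier is 72.1 kcal/mol in electronic energy and 67.6 kcal/mol with zero-point energy. Among 83 steps of this class the correction runs from -5.1 kcal/mol to -3.6 kcal/mol in four cases of five, with -4.1 kcal/mol as its median; the step told here lies inside that range. With 4.1 kcal/mol taken off, the electronic barrier met the barrier with zero-point energy within 1.0 kcal/mol in at least four of five counted steps; the same serves for a further step of the class. Here: 68.0 kcal/mol with the median correction, 67.6 kcal/mol by the calculation: 0.4 kcal/mol apart, inside the margin.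

How often such an estimate holds was counted on some computed cases of the class; for further cases it may hold less often.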